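I start from what all four paths share. The same two molecules meet: the diene `N#C[C:1]([CH:7]=[CH2:8])=[CH2:9]` and the ketone `C=CC(=O)[CH:3]=[CH2:4]`. C1 of the diene carries the cyano group, and C8 and C9 are its two methylene ends. The ketone has two vinyl groups. One of them reacts, through C3 and C4, with C3 attached to the carbonyl carbon. The other vinyl group stays untouched in every product.

In every path two new carbon-carbon bonds form. At each transition state the reacting atoms form a ring of six atoms, with the diene s-cis. C7-C1 rises to a double bond. C8-C7 drops to a single bond, C1-C9 drops to a single bond, and C4-C3 drops to a single bond. Every product has a ring of six atoms, with the cyano group on C1.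

Where is the fork? It lies in which end meets which end. On the meta side, C8-C4 forms and C9-C3 forms: `N#C[C:1]([CH:7]=[CH2:8])=[CH2:9].C=CC(=O)[CH:3]=[CH2:4]>>C=CC(=O)[C@H:3]1[CH2:9][C:1](C#N)=[CH:7][CH2:8][CH2:4]1`. On the para side, C8-C3 forms and C9-C4 forms: `N#C[C:1]([CH:7]=[CH2:8])=[CH2:9].C=CC(=O)[CH:3]=[CH2:4]>>C=CC(=O)[C@@H:3]1[CH2:8][CH:7]=[C:1](C#N)[CH2:9][CH2:4]1`. Each side then splits by name, exo and endo. That makes four paths from one pair of molecules.

At each transition state, which new bond has come further? How far have the two come? What barrier does each path have, and does one path stand clear of the rest?

I take the exo meta path. The optimised structure has 2.14 Å for C8-C4 and 2.45 Å for C9-C3 at the transition state of the exo meta path. How far has that carried the bonds? Bond orders are Wiberg bond orders in the IAO basis, at B3LYP-D3(BJ)/def2-SVP. The two forming bonds have made 33% of their change in bond order on average at the transition state of the exo meta path.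

I turn to the endo meta path. The pairing stays. The optimised structure has 2.12 Å for C8-C4 and 2.47 Å for C9-C3 at the transition state of the endo meta path. Here the two forming bonds have made 34% of their change in bond order on average.

Then the para side, exo name. The calculation has 2.61 Å for C8-C3 and 2.05 Å for C9-C4 at the transition state of the exo para path. There the two forming bonds have made 33% of their change in bond order on average.

Now the endo name on that side. The structure comes with 2.63 Å for C8-C3 and 2.06 Å for C9-C4 at the transition state of the endo para path. There the two forming bonds have made 32% of their change in bond order on average.

Now the energy. How high does each path stand? What follows is electronic energy at ωB97M-V/def2-TZVP on geometries from B3LYP-D3(BJ)/def2-SVP in the gas phase wherever nothing else is named, with each barrier counted from the separated molecules. Across the four paths, in rising order of the barrier in electronic energy above the separated molecules at ωB97M-V/def2-TZVP//B3LYP-D3(BJ)/def2-SVP in the gas phase: the endo meta path, 14.1 kcal/mol, and the exo para path, 14.2 kcal/mol, and the endo para path, 14.3 kcal/mol, and the exo meta path, 14.5 kcal/mol, about the same.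

I set the endo meta and exo para paths side by side. The barrier in electronic energy above the separated molecules at ωB97M-V/def2-TZVP//B3LYP-D3(BJ)/def2-SVP in the gas phase of the endo meta path and that of the exo para path lie 0.1 kcal/mol apart, which counts as about the same. The endo meta path and the exo para path lie too close to name a winner.

I go back to the bonds. Where do the saddle points stand along the path? The transition state is early in all four paths. How evenly do the two new bonds form? In rising order of the synchronicity at the transition state: the endo para path, 0.60, and the exo para path, 0.65, about the same; the endo meta path, 0.74; the exo meta path, 0.80.

Which bond has come further, path by path? On the para side, C9-C4 is further along than C8-C3 at the transition state of the exo para path. With the endo name on that side, C9-C4 is further along than C8-C3 at the transition state of the endo para path. On the meta side, with the endo name, C8-C4 is further along than C9-C3 at the transition state of the endo meta path.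

One question remains: what do the four products come to? In rising order of the reaction energy in electronic energy between the separate, relaxed molecules of the two sides at ωB97M-V/def2-TZVP//B3LYP-D3(BJ)/def2-SVP in the gas phase: the endo para path, -49.2 kcal/mol, and the exo para path, -49.2 kcal/mol, and the endo meta path, -48.5 kcal/mol, and the exo meta path, -48.5 kcal/mol, about the same.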